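`COC(=O)[C:3](C#N)=[N+:2]=[N-:4].C[C:1]#[C:7]CO`

Start with the ring of five reacting atoms at the saddle point, C3, N2, N4, C1 and C7, and with the step that runs through it: `COC(=O)[C:3](C#N)=[N+:2]=[N-:4].C[C:1]#[C:7]CO>>COC(=O)[C@:3]1(C#N)[N:2]=[N:4][C:1](C)=[C:7]1CO`. The step drawn here, read from left to right, is a 1,3-dipolar cycloaddition of a diazo compound to an alkyne.

What do you have on the left of the arrow? You have the diazo compound `COC(=O)[C:3](C#N)=[N+:2]=[N-:4]` and the alkyne `C[C:1]#[C:7]CO`. Take the diazo compound now. Its chain of three atoms runs C3, N2, N4, with a formal positive charge on N2 and a formal negative charge on N4. C3 is the carbon end of that chain, and it carries no hydrogen: a methyl ester group and a cyano group are both bonded directly to it. Now turn to the alkyne. Its triple bond joins C1 and C7, and you can see at once that the two ends differ. C1 carries a methyl group. C7 carries a hydroxymethyl group, whose methylene stands between C7 and the hydroxyl oxygen.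

Which bonds form? There are two, C3-C7 and N4-C1, and each joins one end of the three-atom chain to one end of the triple bond. Read the labels with care here: the carbon end of the diazo compound goes to the alkyne carbon with the hydroxymethyl group, and the terminal nitrogen goes to the alkyne carbon with the methyl group.

What happens to the bonds already there? As drawn, C3-N2 drops to a single bond and C7-C1 drops to a double bond. N2-N4 is drawn as a double bond on both sides of the arrow.

And what do you get on the right? You get `COC(=O)[C@:3]1(C#N)[N:2]=[N:4][C:1](C)=[C:7]1CO`, whose ring runs from C3 through N2, N4, C1 and C7 back to C3. It carries no formal charges. C3 keeps its ester and cyano groups and now bears four different groups, C1 keeps its methyl group, and C7 keeps its hydroxymethyl group.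

At B3LYP-D3(BJ)/def2-SVP in the gas phase: electronic energies, counted from the complex of the two partners; a bond's progress is the share made of its change in Wiberg bond order between the path's two ends. 23.7 kcal/mol is the barrier, -33.3 kcal/mol the reaction energy. The saddle point has C3-C7 at 2.31 Å (bond order 0.26) and N4-C1 at 2.13 Å (bond order 0.33). The 233 steps of its class, computed alike, have a median of 27% for how far the two forming bonds have come at the saddle point, and eight of ten lie between 23% and 30%; here it is 29% on the mean: this step lies at the upper edge of that span, within a point of its end. These steps split at their median reaction energy, -44.0 kcal/mol: the more downhill half has its saddle points at a median of 25%, the other half at 28%: in this class the bonds have come less far at the saddle points of the more downhill steps; this step is of the less downhill half. From class to class: of the 87 classes computed alike, the third whose median reaction energies are the most downhill (-107.9 kcal/mol to -31.5 kcal/mol) has its classes' saddle points at a median of 27%, the middle third 39%, the third at the uphill end (-9.5 kcal/mol to +39.7 kcal/mol) 51%; this step's class, at -44.0 kcal/mol, is of the first third; for related steps textbooks know this direction, the more downhill the earlier the saddle point, as the Hammond postulate. On a next step of this step's class allow for 4 points to either side of the class's median: eight of ten or more of its steps lie within that; less far the more downhill that next step is.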